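Which groups sit on and next to the reacting atoms? The drawing gives `F[C:9]1=[C:8](c2ccccc2Cl)[O:2][C:3](=[O:10])[C:1]1=[O:6]>>[O+:10]#[C-:3].F[C:9]([C:8](c1ccccc1Cl)=[O:2])=[C:1]=[O:6]`.

As drawn, from left to right, this step is a loss of carbon monoxide from a furan-2,3-dione to an alpha-oxoketene.

What does the reactant hold? Its ring has five atoms: C1, C3, O2, C8 and C9. C3 carries the carbonyl oxygen O10 and is bonded to O2 and to C1. C1 carries another carbonyl oxygen, O6, and is bonded to C9. C9 bears a fluorine atom and is double-bonded to C8. C8 bears an ortho-chlorophenyl group and is bonded to O2.

Which bonds break? There are two, O2-C3 and C3-C1. Both end at C3, the carbon that leaves with O10.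

What are the products? One is `[C-:3]#[O+:10]`, drawn with a triple bond between C3 and O10, a positive formal charge on O10 and a negative formal charge on C3. The other is `O=C=C(F)C(=O)c1ccccc1Cl`, in which the atoms of the former ring that remain form an open chain on the aryl group.

How is that chain drawn? O2-C8 rises to a double bond, which makes C8 a ketone carbon between the aryl group and C9. C9-C8 drops to a single bond. C1-C9 rises to a double bond, and C1 stands between two double bonds, one to C9 and one to O6.

All barriers rest on electronic energies from B3LYP-D3(BJ)/def2-SVP; the geometries are those optimised in the gas phase, and a solvent model enters by single-point energies on them; the zero of every barrier is the reactant at its lowest located minimum. For this step the calculation gives a barrier of 36.8 kcal/mol in a conductor-like polarizable continuum model of acetonitrile and of 38.3 kcal/mol in the SMD (solvation model based on density) continuum model of acetonitrile: the change of model shifts the barrier by +1.5 kcal/mol. In the class as counted, 368 steps, this change of model moves the barrier by +1.2 kcal/mol in the median; +0.9 kcal/mol to +1.5 kcal/mol covers eight of ten steps; this step belongs to those counted and lies at the upper edge of that span. With a further step of the class in view, add 1.2 kcal/mol to its barrier in the conductor-like model of acetonitrile to estimate the one in the SMD model of acetonitrile; that estimate has a margin of 0.3 kcal/mol, the span's greatest distance from the median; the margin is as wide as the shift scatters in the class and says nothing of a model's accuracy. Carried out on this step, the rule gives 36.8 kcal/mol plus 1.2 kcal/mol, that is 38.0 kcal/mol; the barrier computed in the SMD model of acetonitrile is 38.3 kcal/mol, a distance of 0.3 kcal/mol, inside the margin; the barrier in the conductor-like model of acetonitrile, left as it is, lies 1.5 kcal/mol from the value computed in the SMD model of acetonitrile.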